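`N#C[C:3]1=[CH:6]CC[CH:7]=[CH:9]1.O=C[CH:2]=[CH2:5]`

Look at the bonds before anything else. C6-C5 forms and C7-C2 forms: these are the two new bonds that join `N#C[C:3]1=[CH:6]CC[CH:7]=[CH:9]1` to `O=C[CH:2]=[CH2:5]`. Inside the ring of the cyano compound, C6-C3 drops to a single bond and C9-C7 drops to a single bond, while C3-C9 rises to a double bond. In the aldehyde, C5-C2 drops to a single bond. What comes out? The bicyclic product `N#C[C:3]1=[CH:9][C@H:7]2CC[C@@H:6]1[CH2:5][C@H:2]2C=O`, with the cyano group still on C3 and the aldehyde group on C2.

How are the reacting atoms arranged at the saddle point? C3, C6, C5, C2, C7 and C9 form a ring of six atoms there, and the arrangement is endo, with the aldehyde partner s-cis.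

Now you need an energy, and that means you need a convention. For everything I tell you from here on, the level is B3LYP-D3(BJ)/def2-SVP in the gas phase and the energies are given in electronic energy, unless something else is named; a barrier is counted from the separated molecules. The saddle point and the minima on both sides were optimised at that level; each of the other levels is a single point on those same structures.

So here are your questions. What does the barrier of this step become when you keep the structures and change the level? Which way does each shift go, and by how much?

Take the shifts before the barriers themselves. Set against B3LYP-D3(BJ)/def2-SVP, PBE0-D3(BJ)/def2-TZVP//B3LYP-D3(BJ)/def2-SVP raises the barrier, counted from the separated molecules, by 2.1 kcal/mol, both in electronic energy in the gas phase. That was one of the two other levels; now for its companion. Set against B3LYP-D3(BJ)/def2-SVP, ωB97M-V/def2-TZVP//B3LYP-D3(BJ)/def2-SVP raises the barrier, counted from the separated molecules, by 8.1 kcal/mol, both in electronic energy in the gas phase.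

And how high is the barrier in each case? Keeping the same order of levels, on the geometries optimised at B3LYP-D3(BJ)/def2-SVP, the saddle point's and those of the minima on both sides, the barrier in electronic energy above the separated molecules in the gas phase comes to 9.4 kcal/mol at B3LYP-D3(BJ)/def2-SVP, 11.4 kcal/mol at PBE0-D3(BJ)/def2-TZVP and 17.5 kcal/mol at ωB97M-V/def2-TZVP.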